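Question: for the step `CO[C:3](C[O:7][C:8](=O)O)=[CH2:4]>>CO[C:3]1([CH2:4][C:8](=O)O)C[O:7]1`, which bonds change, and what do two calculations on one set of geometries give for its barrier, for this step, within its class and for a next step of that class?

The bonds that change in this step: a carbon-carbon bond forms, a carbon-oxygen bond forms, a carbon-oxygen bond breaks and a carbon-carbon double bond becomes a single bond; the members of its class, steps that start from one molecule, drawn from a public data set and recomputed here, share this pattern. The sorting looks at the changing bonds and at which of them share an atom, at nothing beyond in the molecule; the members hold up to 10 non-hydrogen atoms.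

The reactant `[CH2:4]=[C:3](C[O:7][C:8](=O)O)OC` is an enol ether. C3 bears a methoxy group, a methylene carbon that links it to O7, and the double bond to C4, a terminal methylene carbon. O7 bridges that linking methylene carbon and C8. C8 bears a carbonyl oxygen and a hydroxyl group, and the end of the chain is a monoester of carbonic acid. C8-O7 breaks, and C8-C4 forms. C3-O7 forms, and C3-C4 drops to a single bond. At the saddle point, C3, C4, C8 and O7 form a ring of four atoms. The product `CO[C:3]1([CH2:4][C:8](=O)O)C[O:7]1` has a new three-membered ring, made up of C3, O7 and the linking methylene carbon. C3 now bears the methoxy group and C4 as its two substituents outside that ring. C4 is a methylene carbon joined to C8, and C8 heads a carboxylic acid group.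

Gas phase, electronic energies, barriers from the minimum at the reactant end of the path; the geometries come from B3LYP-D3(BJ)/def2-SVP. At B3LYP-D3(BJ)/def2-SVP this step's barrier is 59.5 kcal/mol, at ωB97M-V/def2-TZVP 58.5 kcal/mol: a move by -1.0 kcal/mol. Eight of ten of the 125 steps of its class computed alike show a move between -1.9 kcal/mol and +3.1 kcal/mol, with a median of +0.1 kcal/mol: this step lies inside that span. In the median the class hardly moves, by +0.1 kcal/mol: what matters is the allowance; for a next step computed alike expect the barrier at ωB97M-V/def2-TZVP within 3.0 kcal/mol of its barrier at B3LYP-D3(BJ)/def2-SVP plus the class's median: in the class itself that held for eight of ten or more of the steps. Left as it stands, this step's 59.5 kcal/mol at B3LYP-D3(BJ)/def2-SVP lies 1.0 kcal/mol from its barrier at ωB97M-V/def2-TZVP; once the median is added the distance is 1.1 kcal/mol (the sum: 59.6 kcal/mol): within the allowance; for this one step adding the median widens the miss. This step belongs to the 125 steps counted.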